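Question: for the step `O=[c:7]1[o:3][n:8][c:2](-[c:9]2ccccc2-c2ccncc2)[o:4]1>>O=[C:7]=[O:3].c1cc[c:9]([N:8]=[C:2]=[O:4])c(-c2ccncc2)c1`, which bonds change, where does the transition state lie, and how high is the barrier?

In `O=[c:7]1[o:3][n:8][c:2](-[c:9]2ccccc2-c2ccncc2)[o:4]1` the five-membered ring runs from C7 through O3, N8, C2 and O4 back to C7. C7 carries a carbonyl oxygen outside the ring and stands between the two ring oxygens O3 and O4. N8 is bonded to O3 and to C2. C2 stands between N8 and O4 and bears a benzene ring through C9. The ring carbon next to C9 carries a pyridyl group, which is bonded to none of the reacting atoms. On the right side, `O=[C:7]=[O:3]` holds C7 and O3, and `[O:4]=[C:2]=[N:8][c:9]1ccccc1-c1ccncc1` holds C9, N8, C2 and O4 in that sequence. One bond forms, C9-N8, and three bonds break: C9-C2, N8-O3 and C7-O4. C9 is thus handed over from C2 to N8. C2-O4 rises to a double bond, and O3-C7 rises to a double bond.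

The step drawn here, read from left to right, is a loss of carbon dioxide from a dioxazolone to an isocyanate (the Lossen type).

The energies come next. Unless something else is named, an energy here is an electronic energy at B3LYP-D3(BJ)/def2-SVP in the gas phase, and a barrier is counted from the minimum at the reactant end of the path. How high is the barrier for this step? The calculation gives a barrier in electronic energy above the minimum at the reactant end of the path at B3LYP-D3(BJ)/def2-SVP in the gas phase that comes to 38.0 kcal/mol. Beside it stands a barrier in electronic energy above the minimum at the reactant end of the path at ωB97M-V/def2-TZVP//B3LYP-D3(BJ)/def2-SVP in the gas phase that comes to 42.1 kcal/mol.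

The bonds come next. The charges are IAO charges and the bond orders are of Wiberg's kind, in the IAO basis. Where does the transition state lie? The transition state comes at 34% of the stretch of the path in which the bonds change. How far have the bonds that form and break come at that point? The four forming and breaking bonds have made 44% of their change in bond order at the transition state, on average: by that measure (under 40% early, over 60% late) it is central; where it lies on the way, in per cent of the stretch, is another measure. Do the bonds change together or one after the other? Along the path N8-O3 changes before C9-N8, and along the path C7-O4 changes before C9-C2. How do the two bonds at C9 stand to each other at the transition state? At the transition state, C9-C2 and C9-N8 are about equally far along. And how do the ring bonds at N8 and C7 stand to the bonds at C9 there? N8-O3 is further along than C9-N8 at the transition state, and at the transition state, C9-C2 is less advanced than C7-O4. The path runs in one stage.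

Along the path, the atoms to watch are C9 and N8, with the ring oxygens O3 and O4 beside them. For these atoms, 51% into the stretch of the path in which the bonds change, the electronic energy at B3LYP-D3(BJ)/def2-SVP in the gas phase stands at 29.2 kcal/mol above the minimum at the reactant end of the path; C9-N8 is 1.92 Å long (bond order 0.43), C9-C2 is 1.60 Å long (0.65), N8-O3 is 2.22 Å long (0.07), C7-O4 is 2.32 Å long (0.07). With C9 between C2 and N8 still in view, 98% into that stretch the energy stands at -21.3 kcal/mol; C9-N8 is 1.45 Å long (bond order 0.93), C9-C2 is 2.05 Å long (0.08), N8-O3 is 2.76 Å long (0.00), C7-O4 is 2.57 Å long (0.01). At 98% of that stretch the path is not yet at its end: the energy there lies 28.3 kcal/mol above the minimum at the product end of the path. In the calculation, the step has a reaction energy of -49.6 kcal/mol in electronic energy between the minima at the two ends of the path at B3LYP-D3(BJ)/def2-SVP in the gas phase.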